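Groups at the reacting atoms, straight off the drawing: `O=[C:1]=[CH:3]F.CC(C)(C)C[CH:6]=[O:4]>>CC(C)(C)C[C@@H:6]1[C@H:3](F)[C:1](=O)[O:4]1`. As drawn, from left to right, this step is a [2+2] cycloaddition of a ketene with a carbonyl compound to a beta-lactone.

Start with the ketene, `O=[C:1]=[CH:3]F`. C3 carries one fluorine and one hydrogen and is doubly bonded to C1. C1 carries its terminal oxygen, also by a double bond, and nothing else, so it has just two neighbours. The fluorine is the one substituent on this partner, and it stands directly on a reacting atom.

The carbonyl partner, `CC(C)(C)C[CH:6]=[O:4]`, is an aldehyde. C6 carries one hydrogen, the doubly bonded O4 and a methylene group. That methylene is the next atom along the chain, and it carries a tert-butyl group. So the tert-butyl group stands one carbon away from C6, with the methylene between them. O4 has C6 as its sole neighbour.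

Now the bonds, atom by atom. Two bonds form. C3-C6 joins the fluorine-bearing ketene carbon to the aldehyde carbon, and C1-O4 joins the central ketene carbon to the aldehyde oxygen. C3-C1 drops to a single bond. C6-O4 drops to a single bond as well. Nothing breaks outright as drawn: C3 stays joined to C1, and C6 stays joined to O4. The terminal oxygen on C1 keeps its double bond and becomes the carbonyl oxygen of the lactone.

Counting neighbours is a quick check on this. C3 goes from three neighbours to four, and so does C6. C1 goes from two to three, and O4 from one to two.

The product, `CC(C)(C)C[C@H:6]1[O:4][C:1](=O)[C@H:3]1F`, holds a four-membered ring. Going round it: C6, C3, C1, O4, and back to C6. The fluorine and its hydrogen stay on C3, which now stands between C1 and C6. The methylene with its tert-butyl group stays on C6, which now stands between C3 and O4. C3 and C6 are both stereocentres in the drawn product, each with a defined configuration.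

Counted from the complex of the two partners, the energies are electronic, at B3LYP-D3(BJ)/def2-SVP in the gas phase; how far a bond has come is measured by the share made of its change in Wiberg bond order from end to end of the path. This step's barrier is 19.5 kcal/mol and its reaction energy -34.8 kcal/mol. At the saddle point C3-C6 measures 2.48 Å (bond order 0.31) and C1-O4 measures 1.55 Å (bond order 0.66). There the two forming bonds have come 48% of their way on the mean; in its class, 342 steps computed alike, the median is 34% and eight of ten lie between 29% and 41%: this step lies over the upper end of that span. These steps split at their median reaction energy, -30.7 kcal/mol: the more downhill half has its saddle points at a median of 32%, the other half at 36%: 4 points apart, the more downhill half the less far along, but step by step the tie is weak (a correlation of +0.33 between reaction energy and progress; under +0.50): in this class the two halves do not part clearly; this step is of the more downhill half. From class to class: of the 87 classes computed alike, the third whose median reaction energies are the most downhill (-107.9 kcal/mol to -31.5 kcal/mol) has its classes' saddle points at a median of 27%, the middle third 39%, the third at the uphill end (-9.5 kcal/mol to +39.7 kcal/mol) 51%; this step's class, at -30.7 kcal/mol, is of the middle third; for related steps textbooks know this direction, the more downhill the earlier the saddle point, as the Hammond postulate. In this step's class the bonds have come within 7 points of the class's median in eight of ten or more of the steps: so much to allow for on a next step of the class.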